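The 2-fluorophenyl member: `C/[C:2](=[CH:5]/[C:7](C(F)(F)F)=[O:4])[O:3][C:6](=O)c1ccccc1F>>C[C:2](/[CH:5]=[C:7](/C(F)(F)F)[O:4][C:6](=O)c1ccccc1F)=[O:3]`. The tert-butyl member: `CC(C)(C)[C:6](=O)[O:3]/[C:2](C)=[CH:5]\[C:7](C(F)(F)F)=[O:4]>>CC(C)(C)[C:6](=O)[O:4]/[C:7](C(F)(F)F)=[CH:5]\[C:2](C)=[O:3]`. Each of the two reactions drawn here, read from left to right, is a 1,5-shift of an acyl group between the two oxygens of an enol ester of a 1,3-dicarbonyl compound.

Only one thing differs between the two starting molecules: the group carried on C6. In the 2-fluorophenyl member, C6 bears a benzene ring with a fluorine on the ring carbon next to the one joined to C6. In the tert-butyl member, C6 bears a carbon with three methyl groups. Every other atom is common to both. The varied group sits directly on C6, a reacting atom that gains one bond and loses one.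

Each starting molecule is an enol ester. C2 carries a methyl group and O3, and a double bond joins it to C5, which carries one hydrogen. C5 is joined to C7, a ketone carbon with O4 as its carbonyl oxygen and a trifluoromethyl group attached. O3 is joined to C6, the ester carbon, which has its own carbonyl oxygen.

In both members the O4-C6 bond forms and the O3-C6 bond breaks. C2-O3 rises to a double bond, O4-C7 drops to a single bond, C5-C2 drops to a single bond and C7-C5 rises to a double bond. Each product is again an enol ester, with the acyl group now on O4: C7 carries O4 and the trifluoromethyl group, and C2 is the carbonyl carbon of a methyl ketone.

Gaps of 1.0 kcal/mol or less are left uncalled; the energies in both media rest on the geometries optimised in the gas phase; for either member a barrier is the height above the reactant at its lowest located minimum; electronic energy and the level B3LYP-D3(BJ)/def2-SVP hold for every barrier here. For the 2-fluorophenyl member the barrier in the gas phase is 13.8 kcal/mol, for the tert-butyl member it is 12.2 kcal/mol; between the two lies a gap of 1.6 kcal/mol, the tert-butyl member being the lower. In a conductor-like polarizable continuum model of toluene, the 2-fluorophenyl member has a barrier of 14.3 kcal/mol and the tert-butyl member one of 12.9 kcal/mol; between the two lies a gap of 1.4 kcal/mol, the tert-butyl member being the lower. The 2-fluorophenyl member's barrier moves by +0.5 kcal/mol from the gas phase to the conductor-like model of toluene, the tert-butyl member's by +0.7 kcal/mol; taken as the tert-butyl member's barrier less the 2-fluorophenyl member's, the gap is -1.6 kcal/mol in the gas phase and -1.4 kcal/mol in the conductor-like model of toluene, a move of 0.2 kcal/mol. Over 311 counted pairs, made of 235 reactions of this class, 0.3 kcal/mol is the median size of a barrier's move and 0.2 kcal/mol that of a gap's; eight of ten gaps move by 0.5 kcal/mol or less; counted over the 175 pairs whose gap is called in the gas phase: the same order in the conductor-like model of toluene in 158, the other order in none, too close to call in 17; this pair is one of those counted. As for a further pair of this class, the estimate of the gap in the conductor-like model of toluene is the gap in the gas phase, to within 0.5 kcal/mol in eight cases of ten; a barrier by itself moves by 0.3 kcal/mol in the median, more than a gap (0.2 kcal/mol) but less than twice as far; how true the continuum model is lies outside these numbers. Worked on this pair: a move of 0.2 kcal/mol, within the 0.5 kcal/mol that eight of ten keep; the pair's order holds: the tert-butyl member has the lower barrier in the gas phase and in the conductor-like model of toluene.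

How often such an estimate holds was counted on some computed cases of the class; for further cases it may hold less often.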